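The forecaster reasoned from this drawing alone: `Clc1ccc([CH:1]=[N+:6]=[N-:7])cc1.CS[C:2]#[C:3]C>>CS[C:2]1=[C:3](C)[N:7]=[N:6][C@H:1]1c1ccc(Cl)cc1`. The step drawn here, read from left to right, is a 1,3-dipolar cycloaddition of a diazo compound to an alkyne. Partner A is `[N-:7]=[N+:6]=[CH:1]c1ccc(Cl)cc1`, which bears C1, N6 and N7, and partner B is `C[C:3]#[C:2]SC`, which bears C2 and C3. Let us read the drawing together. C1 carries the chlorophenyl ring and one hydrogen, and N6 stands between C1 and the terminal N7. C2 carries the methylthio group, and C3 carries the methyl group. The bonds C1-C2 and N7-C3 form, and a five-membered ring closes.

The forecaster judged C1 to be the nucleophilic end of the dipole. It reasoned that the aryl ring would keep that terminus the most reactive site. The forecaster thought of the methylthio group as a donor through its lone pair. That should make C3 the electron-rich carbon and leave C2 relatively electron-poor and polarizable. So C1 should reach for C2. C1-C2 should then be the shorter forming bond at the transition state, and N7-C3 should be the longer one.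

To the forecaster both partners were electron-rich, so the orbital match should be moderate. A stabilised aryl diazo compound should be a sluggish dipole, and the entropy cost of bringing two molecules together should add to the climb. The forecaster judged the barrier from these points. It reasoned that the step should be strongly exergonic, since two pi bonds would be traded for two new single bonds. The transition state should therefore be early, with both forming bonds still long.

Now we turn to the calculation, which locates a saddle point with a single imaginary frequency of 425i cm-1. Along the path the bonds change in one stage. The optimised structure has C1-C2 at 2.29 Å at the transition state. The forecast of 2.22 Å for C1-C2 proved 0.07 Å too short, which counts as a hit. On the nitrogen side of the ring we read N7-C3 at 2.24 Å. The forecast of 2.50 Å for N7-C3 proved 0.26 Å too long. In the product the ring carries C1-C2 at 1.51 Å at the product end of the path and N7-C3 at 1.43 Å. Back at the saddle point, we can look at the motion itself. C1-C2 makes up 53% of the stretching of the two forming bonds in the imaginary mode, and N7-C3 makes up 47% of the stretching of the two forming bonds in the imaginary mode.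

How far have the bonds come? We need a scale for that question, and here it is: the bond orders are of Wiberg's kind, in the IAO basis and the charges are IAO charges, at B3LYP-D3(BJ)/def2-SVP. The bond order of C1-C2 at the transition state, 0.27, and that of N7-C3, 0.27, are about the same. The saddle point also has a C1-N6 bond order of 1.27 at the transition state, a C2-C3 bond order of 2.42 and an N7-N6 bond order of 2.27. C1-C2 has made 28% of its change in bond order, and N7-C3 has made 25% of its change in bond order. The two forming bonds have made 26% of their change in bond order on average. As to the look of the transition state, the blind forecast that the transition state would be early holds: the transition state is early.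

Now the charge on each partner. Partner A has given up 0.09 e of charge at the transition state, and partner B has taken up 0.09 e of charge at the transition state. Let us also set the frontier orbitals on the board. The gap from the HOMO of partner A to the LUMO of partner B at B3LYP-D3(BJ)/def2-SVP, 5.9 eV, is larger than the gap from the HOMO of partner B to the LUMO of partner A at B3LYP-D3(BJ)/def2-SVP, 3.9 eV.

That leaves the energies, so we fix our convention: energies are given in free energy (harmonic, 1 M) at ωB97M-V/def2-TZVP//B3LYP-D3(BJ)/def2-SVP in the gas phase and a barrier is counted from the separated molecules, unless something else is named. Across the step as a whole we have a -37.4 kcal/mol reaction energy in free energy (harmonic, 1 M) between the separate, relaxed molecules of the two sides at ωB97M-V/def2-TZVP//B3LYP-D3(BJ)/def2-SVP in the gas phase. Then comes the climb. One set of structures, the saddle point and the minima on both sides as optimised at B3LYP-D3(BJ)/def2-SVP, gives a barrier in free energy (harmonic, 1 M) above the separated molecules in the gas phase of 24.9 kcal/mol at B3LYP-D3(BJ)/def2-SVP, 32.5 kcal/mol at B3LYP/6-31G(d), 23.4 kcal/mol at B3LYP-D3(BJ)/6-31G(d), 24.6 kcal/mol at PBE0-D3(BJ)/def2-SVP and 28.5 kcal/mol at ωB97M-V/def2-TZVP. The blind forecast of 25.0 kcal/mol for the barrier in free energy (harmonic, 1 M) above the separated molecules at ωB97M-V/def2-TZVP//B3LYP-D3(BJ)/def2-SVP in the gas phase proved 3.5 kcal/mol too low.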